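`C1CC1[CH2:3][OH:4].CC/[CH:9]=[N:2]/C>>C1CC1[CH:3]=[O:4].CC[CH2:9][NH:2]C`

`COC[CH2:3][OH:4].CC/[CH:9]=[N:2]/C>>COC[CH:3]=[O:4].CC[CH2:9][NH:2]C`

One class holds both reactions shown: taken from left to right as drawn, either one is an uncatalysed transfer of two hydrogens from an alcohol to an imine.

The cyclopropyl member and the methoxymethyl member take up the same imine and give the same secondary amine. On the left-hand side of each, the imine stands beside a primary alcohol, whose carbon C3 carries O4 and H3, with H4 on O4. On the right-hand side, the amine stands beside an aldehyde, with C3 as its carbonyl carbon. The bond changes are the same in both members. The right-hand side has H3-C9 and H4-N2, two bonds absent on the left. H3-C3 and O4-H4 are gone. C3-O4 rises to a double bond, and C9-N2 drops to a single bond.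

The one group that changes is the group on C3. In the cyclopropyl member, a carbon of the three-membered ring is bonded directly to C3. In the methoxymethyl member, C3 carries a methylene carbon that bears a methoxy group. Each group sits on C3 on both sides: on the carbinol carbon of the alcohol at left, on the carbonyl carbon of the aldehyde at right. It is therefore attached to an atom whose bonds change.

The same structures, those optimised at B3LYP-D3(BJ)/def2-SVP, are used at both levels; neither the kind of energy nor the medium changes: each number is an electronic reaction energy in the gas phase; one definition serves both members: right-hand side less left-hand side, taken between the separate, relaxed molecules of the two sides; reaction energies are ranked with their signs, the more negative being the lower, and not ranked at 1.0 kcal/mol or less apart.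

At B3LYP/def2-SVP the reaction energy of the cyclopropyl member is -7.3 kcal/mol and that of the methoxymethyl member 0.5 kcal/mol; the two differ by 7.8 kcal/mol, with the cyclopropyl member the lower.

At B3LYP-D3(BJ)/def2-SVP, -7.7 kcal/mol is computed as the reaction energy of the cyclopropyl member, -0.2 kcal/mol as that of the methoxymethyl member; the difference comes to 7.5 kcal/mol, and the lower value belongs to the cyclopropyl member.

The difference, the methoxymethyl member's reaction energy less the cyclopropyl member's, is itself a reaction energy: that of a formal exchange, the methoxymethyl member's reaction run forwards and the cyclopropyl member's run backwards.

As the level changes, the cyclopropyl member's reaction energy shifts by -0.4 kcal/mol, the methoxymethyl member's by -0.7 kcal/mol; the difference between the two changes by 0.3 kcal/mol, from +7.8 kcal/mol to +7.5 kcal/mol.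

From 154 reactions of this class 166 pairs were formed and counted: a pair's difference changes by a median of 0.2 kcal/mol, against 0.5 kcal/mol for a reaction energy alone, both as sizes; in eight pairs out of ten the change is 0.6 kcal/mol or less; of 115 pairs with a lower member at B3LYP/def2-SVP, that member is still the lower at B3LYP-D3(BJ)/def2-SVP in 107, the other one in none, and the call is too close in 8; this pair is part of that count.

If a further pair from the class is to be judged, take the difference at B3LYP-D3(BJ)/def2-SVP to be its value at B3LYP/def2-SVP: within 0.6 kcal/mol of that value eight times out of ten; in 107 of the 115 ranked pairs the lower member stays the same; single reaction energies are shifted at least twice as much, 0.5 kcal/mol against 0.2 kcal/mol in the median; the accuracy of either level is not what these counts test.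

Carried over unchanged, this pair's difference would be off by 0.3 kcal/mol, within the 0.6 kcal/mol allowed; the ranking is the same both times: the cyclopropyl member lies lower at B3LYP/def2-SVP and at B3LYP-D3(BJ)/def2-SVP.

How often such an estimate holds was counted on some computed cases of the class; for further cases it may hold less often.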